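`CC[C:4]#[N+:7][N-:2][C:5](c1ccccc1)=[O:1]`

How far apart are O1 and C4 at the top of the climb?

I start from the drawing: `CC[C:4]#[N+:7][N-:2][C:5](c1ccccc1)=[O:1]>>CC[c:4]1[n:7][n:2][c:5](-c2ccccc2)[o:1]1`. As drawn, from left to right, this step is a ring closure of an N-acyl nitrile imine to a 1,3,4-oxadiazole.

I read along the chain. C4 carries the ethyl group and is triple-bonded to N7. N7 is joined to N2, and N2 to C5. C5 bears the phenyl ring and the double bond to O1. N7 has the formal plus charge, N2 the formal minus.

What has to happen? C4-O1 forms. That is the one new bond, and the chain becomes a ring. The product ring is five-membered. No bond breaks as drawn. I write the product ring with alternating bonds and compare. C5-O1 drops to a single bond. N2-C5 rises to a double bond. C4-N7 drops to a double bond.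

Three things are open. How far has each bond come at the saddle point? Does charge shift on the two atoms that meet? How high is the climb, and where does it end?

I take the geometry now. The optimised saddle point has C4-O1 at 2.33 Å at the transition state. The finished ring has C4-O1 at 1.36 Å at the product end of the path.

Next, the bonding. Charges are IAO charges and bond orders are Wiberg bond orders in the IAO basis, at B3LYP-D3(BJ)/def2-SVP. I find a C4-O1 bond order of 0.20 at the transition state, and C4-O1 has made 15% of its change in bond order. The bonds along the chain stand at a C4-N7 bond order of 2.28, a C5-O1 bond order of 1.59 and an N2-C5 bond order of 1.22. I can place the saddle point now: the transition state is early, and along the path the bonds change in one stage.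

Now the charges, atom by atom. The starting chain has 0.10 e on C4 at the reactant end of the path and -0.50 e on O1. The saddle point has 0.18 e on C4 at the transition state and -0.48 e on O1.

That leaves the energy. Unless something else is named, an energy here is an electronic energy at ωB97M-V/def2-TZVP on geometries from B3LYP-D3(BJ)/def2-SVP in the gas phase, and a barrier is counted from the minimum at the reactant end of the path. For this closure I get a 4.6 kcal/mol barrier in electronic energy above the minimum at the reactant end of the path at ωB97M-V/def2-TZVP//B3LYP-D3(BJ)/def2-SVP in the gas phase.

Where does the step end? The ring closes with a reaction energy in electronic energy between the minima at the two ends of the path at ωB97M-V/def2-TZVP//B3LYP-D3(BJ)/def2-SVP in the gas phase that comes to -39.9 kcal/mol.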